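`O=[c:4]1[o:6][c:1](-c2ccc(-c3ccc(Br)cc3)s2)[n:5][s:8]1`

How does this ring come apart, and how high is the climb on the way?

Let us begin with the drawing and take the atoms one at a time. C1 carries a thiophene ring, and that thiophene ring carries a bromophenyl group. Inside the ring, C1 is bonded to O6 and to N5, and N5 is bonded to S8. C4 sits between O6 and S8, and it carries the carbonyl oxygen outside the ring. The ring as drawn has five atoms. Here is the step: `O=[c:4]1[o:6][c:1](-c2ccc(-c3ccc(Br)cc3)s2)[n:5][s:8]1>>O=[C:4]=[O:6].Brc1ccc(-c2ccc([C:1]#[N+:5][S-:8])s2)cc1`. As drawn, from left to right, this step is a loss of carbon dioxide from a 1,3,4-oxathiazol-2-one to a nitrile sulfide. Two bonds break, C1-O6 and S8-C4. On the right-hand side C1 is triple-bonded to N5, and C4 is double-bonded to O6. S8 stays on N5 and carries a formal negative charge, while N5 carries a formal positive charge.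

Now for what one would expect from these structures. From the structures one would expect C1-O6 to break ahead of S8-C4. Positive character on C1 should be stabilised by the thiophene ring and the bromophenyl group, and O6 should be comfortable with negative charge. Breaking S8-C4 ahead of that would leave an acyl cation, and the forecaster judged that less attractive. The forecaster pictured one saddle and no intermediate, so the path should run in one stage. The forecaster judged the reaction roughly thermoneutral, so the saddle should sit near the middle of the path. The forecaster also guessed a value for the barrier in electronic energy.

Now to the path itself. Unless something else is named, an energy here is an electronic energy at B3LYP-D3(BJ)/def2-SVP in the gas phase, and a barrier is counted from the minimum at the reactant end of the path. The bond orders are of Wiberg's kind, in the IAO basis. Keep your eye on C1-O6 and S8-C4: at 27% of the stretch of the path in which the bonds change the electronic energy at B3LYP-D3(BJ)/def2-SVP in the gas phase is 26.1 kcal/mol above the minimum at the reactant end of the path, with C1-O6 at 1.77 Å (bond order 0.62), S8-C4 at 2.01 Å (0.77).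

Where does the transition state lie? The transition state comes at 49% of the stretch of the path in which the bonds change. The blind forecast that the transition state would be central does not hold: judged by how far the bond changes have come, the transition state is late. The climb to that saddle comes out as a barrier in electronic energy above the minimum at the reactant end of the path at B3LYP-D3(BJ)/def2-SVP in the gas phase that comes to 33.9 kcal/mol. Beside it stands a barrier in electronic energy above the minimum at the reactant end of the path at ωB97M-V/def2-TZVP//B3LYP-D3(BJ)/def2-SVP in the gas phase that comes to 42.2 kcal/mol. For the height of the saddle, the blind forecast of 33.0 kcal/mol for the barrier in electronic energy above the minimum at the reactant end of the path at B3LYP-D3(BJ)/def2-SVP in the gas phase was 0.9 kcal/mol too low, which counts as a hit.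

Do the two breaking bonds change together or one after the other? The blind forecast that C1-O6 would change before S8-C4 along the path holds: along the path C1-O6 changes before S8-C4. C1-O6 is half changed at 33% of the stretch of the path in which the bonds change, and S8-C4 is half changed at 49% of that stretch. Next, the shape of the whole path: the blind forecast that the path would run in one stage holds: the path runs in one stage.

Read C1-O6 and S8-C4 once more: at 75% of the stretch of the path in which the bonds change the electronic energy at B3LYP-D3(BJ)/def2-SVP in the gas phase is 27.5 kcal/mol above the minimum at the reactant end of the path, with C1-O6 at 2.30 Å (bond order 0.07), S8-C4 at 2.46 Å (0.25). At 75% of that stretch the path is not yet at its end: the energy there lies 19.7 kcal/mol above the minimum at the product end of the path. The calculation finds a reaction energy in electronic energy between the minima at the two ends of the path at B3LYP-D3(BJ)/def2-SVP in the gas phase that comes to 7.8 kcal/mol. At this level and between these minima, the reaction is more uphill than the forecaster's guess of roughly thermoneutral. This step's reaction energy is better taken from ωB97M-V/def2-TZVP, which on the same geometries gives +18.0 kcal/mol.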